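`CC[N+:1](=[CH2:5])[O-:3].CC(=O)OC[C:4]#[C:8]C`

What sits at the reacting atoms? N1 carries an ethyl group and a formal positive charge. It is double-bonded to the methylene carbon C5 and single-bonded to O3, which carries a formal negative charge. In the other molecule, C8 and C4 share a triple bond. C8 bears a methyl group, and C4 bears an acetoxymethyl group.

The step as drawn is `CC[N+:1](=[CH2:5])[O-:3].CC(=O)OC[C:4]#[C:8]C>>CC[N:1]1[CH2:5][C:8](C)=[C:4](COC(C)=O)[O:3]1`

Which bonds change? C5-C8 forms and O3-C4 forms, and the product has a ring of five atoms: N1, C5, C8, C4 and O3. C5-N1 drops to a single bond, and C8-C4 stays in the ring as a double bond.

The step drawn here, read from left to right, is a 1,3-dipolar cycloaddition of a nitrone to an alkyne.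

How high should the barrier be? The forecaster reasoned that neither substituent conjugated with the triple bond. The forecaster concluded that the alkyne was essentially unactivated and expected a sluggish addition. It reasoned that a substituent on each alkyne carbon would raise the barrier relative to a terminal alkyne.

And how much energy should the step release? The forecaster reasoned that two pi bonds would be traded for two new sigma bonds. It expected energy to be released because the charge-separated dipole would be neutralised.

Which number, then, is the barrier? One saddle point stands behind every value that follows, and each kind of energy gives it a value of its own. The setting, unless another is named: electronic energy, ωB97M-V/def2-TZVP//B3LYP-D3(BJ)/def2-SVP, the gas phase, with a barrier measured from the separated molecules. For the bare climb, the calculation finds a barrier that comes to 12.5 kcal/mol in electronic energy above the separated molecules at ωB97M-V/def2-TZVP//B3LYP-D3(BJ)/def2-SVP in the gas phase. The blind forecast of 22.0 kcal/mol for the barrier in electronic energy above the separated molecules at ωB97M-V/def2-TZVP//B3LYP-D3(BJ)/def2-SVP in the gas phase turned out 9.5 kcal/mol too high.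

What does zero-point energy do to that value? This kind of energy gives a barrier that comes to 14.0 kcal/mol in electronic energy with zero-point energy above the separated molecules at ωB97M-V/def2-TZVP//B3LYP-D3(BJ)/def2-SVP in the gas phase.

What about enthalpy? The enthalpy of activation is the heat content of the saddle point minus that of the separated molecules, taken at a fixed temperature and pressure. On this count the climb stands as a barrier that comes to 13.3 kcal/mol in enthalpy above the separated molecules at ωB97M-V/def2-TZVP//B3LYP-D3(BJ)/def2-SVP in the gas phase. At B3LYP-D3(BJ)/def2-SVP in the gas phase, enthalpy in place of electronic energy moves the barrier, counted from the separated molecules, by 0.8 kcal/mol: the two values count as about the same.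

And free energy? The harmonic treatment has a barrier that comes to 28.4 kcal/mol in free energy (harmonic, 1 atm) above the separated molecules at ωB97M-V/def2-TZVP//B3LYP-D3(BJ)/def2-SVP in the gas phase. Treating the low modes after Grimme yields a barrier that comes to 28.2 kcal/mol in free energy (low modes after Grimme, 1 atm) above the separated molecules at ωB97M-V/def2-TZVP//B3LYP-D3(BJ)/def2-SVP in the gas phase.

The standard state is the final choice. The harmonic treatment then supplies a barrier that comes to 26.5 kcal/mol in free energy (harmonic, 1 M) above the separated molecules at ωB97M-V/def2-TZVP//B3LYP-D3(BJ)/def2-SVP in the gas phase. With the low modes after Grimme, the same choice gives a barrier that comes to 26.3 kcal/mol in free energy (low modes after Grimme, 1 M) above the separated molecules at ωB97M-V/def2-TZVP//B3LYP-D3(BJ)/def2-SVP in the gas phase.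

Where does the step lead? The path ends with a -43.0 kcal/mol reaction energy in electronic energy between the minima at the two ends of the path at ωB97M-V/def2-TZVP//B3LYP-D3(BJ)/def2-SVP in the gas phase. It also carries a -40.9 kcal/mol reaction energy in electronic energy between the minima at the two ends of the path at B3LYP-D3(BJ)/def2-SVP in the gas phase. The two sides show a -50.9 kcal/mol reaction energy in electronic energy between the separate, relaxed molecules of the two sides at ωB97M-V/def2-TZVP//B3LYP-D3(BJ)/def2-SVP in the gas phase. The blind forecast of -37.0 kcal/mol for the reaction energy in electronic energy between the separate, relaxed molecules of the two sides at ωB97M-V/def2-TZVP//B3LYP-D3(BJ)/def2-SVP in the gas phase turned out 13.9 kcal/mol too high.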